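`Clc1ccccc1CC[S@H+:9][SiH2-:6]>>Clc1ccccc1CC[S:9][SiH3:6]`

`COc1cccc(CC[S@@H+:9][SiH2-:6])c1>>COc1cccc(CC[S:9][SiH3:6])c1`

Taken from left to right as drawn, each of the two reactions is a shift of a hydrogen from sulfur to silicon in the Lewis adduct of a silylene with a single thiol molecule, the second half of the insertion into the S-H bond, computed in the gas phase.

The single change between the two structures is the aryl ring: a 2-chlorophenyl group in the 2-chlorophenyl member, a 3-methoxyphenyl group in the 3-methoxyphenyl member. On the left-hand side of each reaction stands one molecule with two formal charges. S9 is positive and has three bonds: to H9, to Si6 and to the end carbon of the side chain. Si6 is negative and carries two hydrogens besides its bond to S9. On the right-hand side stands one neutral molecule. S9 now has two bonds, to that same carbon and to Si6, and Si6 carries three hydrogens, the former H9 among them. In both members Si6-H9 forms and S9-H9 breaks. The changed group sits in the same place on both sides: two methylene carbons away from S9, on neither of the atoms whose bonds change and next to neither. In the 2-chlorophenyl member the chlorine stands on the ring carbon next to the one bearing the chain. In the 3-methoxyphenyl member the methoxy group has one ring carbon between it and that carbon.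

Structures are not part of the comparison: reactants and products are those of B3LYP-D3(BJ)/def2-SVP, and so are the harmonic frequencies; a difference of 1.0 kcal/mol or less is too close to call; above that, the lower reaction energy is the more negative or less positive one; for both members the reaction energy is taken between the reactant and the product, each at its lowest located minimum, right-hand side less left-hand side; the reaction energies compared come from the single level B3LYP-D3(BJ)/def2-SVP, for the gas phase; the zero-point-corrected energy of a molecule is its electronic energy together with what its harmonic vibrations hold at absolute zero.

In electronic energy, -42.5 kcal/mol is computed as the reaction energy of the 2-chlorophenyl member, -43.9 kcal/mol as that of the 3-methoxyphenyl member: the 3-methoxyphenyl member is lower in reaction energy by 1.4 kcal/mol.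

In the zero-point-corrected energy the reaction energy of the 2-chlorophenyl member is -41.8 kcal/mol and that of the 3-methoxyphenyl member -42.9 kcal/mol; the difference comes to 1.1 kcal/mol, and the lower value belongs to the 3-methoxyphenyl member.

The 3-methoxyphenyl member's reaction energy less the 2-chlorophenyl member's equals the energy of an exchange on paper, in which the 3-methoxyphenyl member's reaction runs forwards and the 2-chlorophenyl member's backwards.

On going from electronic energy to the zero-point-corrected energy the reaction energy of the 2-chlorophenyl member shifts by +0.7 kcal/mol, the one of the 3-methoxyphenyl member by +1.0 kcal/mol; that takes the difference from -1.4 kcal/mol to -1.1 kcal/mol: a change of 0.3 kcal/mol.

For 123 counted pairs from 117 reactions of the class, by size, reaction energies shift by 0.8 kcal/mol in the median and differences change by 0.1 kcal/mol; eight in ten differences change by no more than 0.2 kcal/mol; for the 60 pairs that can be ranked in electronic energy, the ranking in the zero-point-corrected energy is the same in 54, reversed in none and too close to call in 6; this pair is one of the pairs counted for the class.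

In the case of one more pair from this class, carry the difference in electronic energy over unchanged; eight times out of ten the difference in the zero-point-corrected energy lies within 0.2 kcal/mol of that; in 54 of the 60 ranked pairs the lower member stays the same; single reaction energies are shifted at least twice as much, 0.8 kcal/mol against 0.1 kcal/mol in the median; what is measured is the change of the kind of energy, not the error of the harmonic treatment.

Carried over unchanged, this pair's difference would be off by 0.3 kcal/mol, outside the 0.2 kcal/mol allowed; the 3-methoxyphenyl member stays the lower member, in electronic energy and in the zero-point-corrected energy.

How often such an estimate holds was counted on some computed cases of the class; for further cases it may hold less often.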